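`C[C:3]1=[C:2](c2cccc(Cl)c2)[CH2:4][C:8](=O)[O:6][CH2:9]1`

The bonds to account for, C4-C8 and C9-O6, both stand in `C[C:3]1=[C:2](c2cccc(Cl)c2)[CH2:4][C:8](=O)[O:6][CH2:9]1>>C[C:3]([C:2](c1cccc(Cl)c1)=[CH2:4])=[CH2:9].O=[C:8]=[O:6]`. The step drawn here, read from left to right, is a retro-hetero-Diels-Alder loss of carbon dioxide from a 3,6-dihydro-2-pyranone to a diene.

Notes to self on the drawing. Two bonds break, and both are ring bonds of the reactant. On the left stands one molecule, `C[C:3]1=[C:2](c2cccc(Cl)c2)[CH2:4][C:8](=O)[O:6][CH2:9]1`, a cyclic ester with a six-membered ring. The ring runs from the ring oxygen O6 to the carbonyl carbon C8, then the methylene C4, the alkene carbons C2 and C3, the methylene C9, and back to O6. C8 also carries the carbonyl oxygen, C2 carries a meta-chlorophenyl group, and C3 carries a methyl group.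

On the right stand two molecules. One is `[CH2:9]=[C:3](C)[C:2](=[CH2:4])c1cccc(Cl)c1`, an open-chain diene with C4 and C9 as its terminal methylene carbons. The other is `O=[C:8]=[O:6]`, built from C8, O6 and the carbonyl oxygen. Breaking C4-C8 detaches C8 from the carbon skeleton, and breaking C9-O6 detaches O6 from it. No bond forms between atoms that were apart on the left. The change on the product side lies in the bond orders of pairs already joined. C4-C2 rises to a double bond. C3-C9 rises to a double bond. C2-C3 drops to a single bond, and it now links the two alkene units of the diene. O6-C8 rises to a double bond, so C8 ends with a double bond to each of its oxygens.

The class is one in which one molecule becomes two; for both reaction energies the reactant side's energy is taken off the product side's: a difference between the separate, relaxed molecules of the two sides; everything here is at B3LYP-D3(BJ)/def2-SVP in the gas phase, the geometries and harmonic frequencies too; free energies are for ideal gases at 298.15 K, each species at 1 atm. The correction of this step is -14.5 kcal/mol: its reaction energy is 4.3 kcal/mol in electronic energy and -10.2 kcal/mol in free energy. By itself the entropy term is -11.9 kcal/mol: each of the two products has translation and rotation of its own, where the one reactant had a single share; zero-point energy and thermal enthalpy make up the other -2.6 kcal/mol of the correction. For the 8,144 computed steps of whatever class in which one molecule becomes two, the largest with 24 non-hydrogen atoms, around a median of -15.1 kcal/mol, four in five of the corrections lie from -17.1 kcal/mol to -13.3 kcal/mol; a step of an unknown class can go by this: take 15.1 kcal/mol off its electronic reaction energy, give or take 2.0 kcal/mol. The margin is too narrow for some kinds of splitting, though, which take off about 18 kcal/mol. In this class by itself 492 steps are counted: a median correction of -14.5 kcal/mol, with four in five from -15.2 kcal/mol to -13.7 kcal/mol; this step lies inside that range. On a further step of the class the estimate of the reaction energy in free energy is its electronic reaction energy less 14.5 kcal/mol, give or take 0.8 kcal/mol, that range's farthest reach from its median; the margins told here describe the correction's spread, not the reaction energy's accuracy. This step by the coarser rule: -10.8 kcal/mol, against -10.2 kcal/mol from the calculation, a gap of 0.6 kcal/mol, inside that rule's margin of 2.0 kcal/mol. With the class's median, 4.3 kcal/mol less 14.5 kcal/mol, the estimate for this step, -10.2 kcal/mol, meets the computed value to the tenth; of the two the class's rule lands nearer.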